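The step as drawn: `[CH:8](=[CH2:7])CN(c1c(N)c(F)c(NCc2c(F)cc(cn2)C(F)(F)F)c([c:6]1)F)C(OC1CC1)=O>>C(c1cnc(c(c1)F)CNc1c(F)[c:6]2[CH2:7][CH:8]CN(c2c(c1F)N)C(=O)OC1CC1)(F)(F)F`. Look at the benzene ring around C6. C6 carries only an open valence. One neighbouring ring carbon bears a fluorine, and the other bears the nitrogen that holds the allyl group and a carbonyl with a cyclopropyloxy group. Next to that nitrogen-bearing carbon sits a free amino group. Further round the ring stand a second fluorine and a secondary amine carrying a pyridylmethyl group. The allyl group runs from the nitrogen through a methylene to C8 and then to the terminal carbon C7.

The drawing shows a closure of a six-membered ring by an aryl radical onto an allyl group.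

One bond forms, C7-C6. C7-C8 turns into a single bond, and in the product the open valence stands on C8.

What do these two bonds look like at the transition state? How far apart are the two carbons, and how much has the double bond stretched? The optimised structure shows C7-C6 of length 2.37 Å in the transition state and C7-C8 at 1.34 Å at the transition state. For scale, the reactant shows C7-C8 of length 1.32 Å at the path's start. The product shows C7-C8 measuring 1.49 Å in the path's last minimum and C7-C6 at 1.51 Å at the end of the path.

Now for the energies: counting starts at the reactant-side minimum, with gas-phase free energy (low modes treated after Grimme, 1 atm and 298 K). The neural network potential OrbMol v2 yielded energies and coordinates.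

How high is the barrier to closing this ring? The closure has a 2.8 kcal/mol barrier. And where does the step finish? The computation yields a -40.8 kcal/mol reaction energy, between the path's two minima. A single starting conformer underlies the barrier. The potential was built to copy ωB97M-V with def2-TZVPD.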